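In the ketene `C[C:8](Cl)=[C:2]=O`, C8 carries a methyl group and a chlorine atom and is doubly bonded to C2, which is in turn doubly bonded to its own oxygen. In the aldehyde `CCC[CH:3]=[O:6]`, C3 carries a propyl chain and a hydrogen atom and is doubly bonded to O6. The product `CCC[C@H:3]1[O:6][C:2](=O)[C@:8]1(C)Cl` holds a four-membered lactone ring. Going round that ring, C3 is joined to C8, C8 to C2, C2 to O6 and O6 back to C3. Two bonds form: C8-C3 and C2-O6. C8-C2 drops to a single bond, and C3-O6 drops to a single bond. The oxygen on C2 stays in place as the carbonyl oxygen of the lactone. Chlorine and methyl remain on C8, the propyl chain and hydrogen remain on C3, and each of these two carbons then bears four different groups, so the product has two stereocentres.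

The structures leave several questions open. How high is the barrier? Where on the path does the transition state lie? Which of the two new bonds has come further there? And do the bonds change together or one after the other?

Two conventions apply from here on. The level is B3LYP-D3(BJ)/def2-SVP in the gas phase and the energies are given in electronic energy, unless something else is named; a barrier is counted from the complex of the two partners. The charges are IAO charges and the bond orders are of Wiberg's kind, in the IAO basis.

The thing to watch in the molecule is the pair of distances C8-C3 and C2-O6, and in the calculation at 1% of the stretch of the path in which the bonds change the electronic energy at B3LYP-D3(BJ)/def2-SVP in the gas phase is 12.9 kcal/mol above the complex of the two partners, with C8-C3 at 2.82 Å (bond order 0.02), C2-O6 at 2.20 Å (0.11). The next place to look is the saddle point at the top of the climb. The transition state lies at 26% of the stretch of the path in which the bonds change, and judged by how far the bond changes have come, the transition state is early. This saddle point carries a 22.5 kcal/mol barrier in electronic energy above the complex of the two partners at B3LYP-D3(BJ)/def2-SVP in the gas phase. The same structure carries a 25.0 kcal/mol barrier in electronic energy above the complex of the two partners at ωB97M-V/def2-TZVP//B3LYP-D3(BJ)/def2-SVP in the gas phase.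

What is the state of the two new bonds at this structure? At the transition state, C8-C3 is less advanced than C2-O6. The path also places each new bond on its own: C2-O6 is half changed at 26% of the stretch of the path in which the bonds change, and C8-C3 is half changed at 43% of that stretch.

Closer to the product end, the atoms of the future ring are worth a second look. At 49% of the stretch of the path in which the bonds change the electronic energy at B3LYP-D3(BJ)/def2-SVP in the gas phase is 17.3 kcal/mol above the complex of the two partners, with C8-C3 at 2.21 Å (bond order 0.55), C2-O6 at 1.44 Å (0.85).

That leaves the question of how the bond changes are spread over the path as a whole. Along the path the bonds change in one stage.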